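For `O=[CH:4][CH:9]=[C:7](O)O>>O=[C:4]=[CH:9][CH:7](O)O`, how far apart do the barriers from two kinds of calculation on the same geometries lie, and what do I allow for on a next step of this sort?

Let us begin with the bonds: C7-H4 has to form and C4-H4 has to break, and these two bonds share H4. A carbon-hydrogen bond forms, a carbon-hydrogen bond breaks, a carbon-carbon single bond becomes a double bond and a carbon-carbon double bond becomes a single bond: this pattern the step shares with the other members of its class, steps that start from one molecule, all from a public data set, all recomputed alike. In the steps of one class the same bonds change and the same ones share an atom; the members have at most 8 non-hydrogen atoms.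

Look at the reactant first. It is an open chain of three carbons. C4 is an aldehyde carbon: it carries a double bond to oxygen, the hydrogen H4 and a single bond to C9. C9 carries one hydrogen of its own and a double bond to C7. C7 carries two hydroxyl groups and no hydrogen. H4 passes from C4 to C7, the two ends of the carbon chain, and both ends are bonded to C9. At the saddle point the reacting atoms H4, C4, C9 and C7 form a ring of four atoms. C4-C9 rises to a double bond and C7-C9 drops to a single bond. The product is a ketene: C4 now bears two double bonds, one to oxygen and one to C9, and C7 bears the former H4 and its two hydroxyl groups.

Gas phase, electronic energies, barriers from the minimum at the reactant end of the path; the geometries come from B3LYP-D3(BJ)/def2-SVP. 58.6 kcal/mol at B3LYP/def2-SVP, 58.5 kcal/mol at B3LYP-D3(BJ)/def2-SVP: this step's barrier moves by -0.1 kcal/mol between the two. Among the 194 steps of its class computed alike the median move is -0.1 kcal/mol; between -0.6 kcal/mol and +0.3 kcal/mol lie eight of ten: this step lies inside that span. In the median the class hardly moves, by -0.1 kcal/mol: what matters is the allowance; take the barrier at B3LYP/def2-SVP of a next step computed alike and add the median of its class; the barrier at B3LYP-D3(BJ)/def2-SVP should lie within 0.5 kcal/mol of that: it held in eight of ten or more of these steps. Taken as it is, this step's barrier at B3LYP/def2-SVP misses the one at B3LYP-D3(BJ)/def2-SVP by 0.1 kcal/mol; once the median is added the distance is 0.0 kcal/mol (the sum: 58.5 kcal/mol): within the allowance. This step is itself among the 194 steps counted.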